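Start with what the drawing shows. In `CCC[C:4](=[CH2:7])[CH2:2][O:5][C:9](OC)=[CH2:6]` the oxygen O5 links a methylene carbon, C2, to the carbon C9, and C9 carries a methoxy group besides its terminal methylene C6. On the other side, C2 hangs on C4, which bears a propyl chain and a terminal methylene, C7. Neither C6 nor C7 carries anything but hydrogen. To reach `CCC[C:4]([CH2:7][CH2:6][C:9](OC)=[O:5])=[CH2:2]`, C6-C7 forms and O5-C2 breaks. C9-O5 rises to a double bond, C2-C4 rises to a double bond, C6-C9 drops to a single bond and C4-C7 drops to a single bond. The six reacting atoms make up the ring of the transition state, and the path treated here is the boat.

How high should the climb be? The forecaster reasoned that the methoxy group on C9 would feed electron density into the oxygen end of the ring and so ease the rearrangement compared with an ether lacking it. It thought the propyl group on C4 would count for little. The boat shape was expected to cost extra against a chair. For the reaction energy, the forecaster argued that trading a weak carbon-oxygen bond and a carbon-carbon double bond for a carbon-carbon single bond and an ester carbonyl should release a good deal of energy.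

One convention is needed ahead of any energy: barriers are counted from the reactant at its lowest located minimum; unless something else is named they are given in electronic energy, in the gas phase, at ωB97M-V/def2-TZVP//B3LYP-D3(BJ)/def2-SVP. The saddle point then stands at a barrier in electronic energy above the reactant at its lowest located minimum at ωB97M-V/def2-TZVP//B3LYP-D3(BJ)/def2-SVP in the gas phase that comes to 28.8 kcal/mol. On that height, the blind forecast of 29.0 kcal/mol for the barrier in electronic energy above the reactant at its lowest located minimum at ωB97M-V/def2-TZVP//B3LYP-D3(BJ)/def2-SVP in the gas phase was 0.2 kcal/mol too high, which counts as a hit. Product against reactant comes out as a -37.2 kcal/mol reaction energy in electronic energy between the separate, relaxed molecules of the two sides at ωB97M-V/def2-TZVP//B3LYP-D3(BJ)/def2-SVP in the gas phase. The blind forecast of -27.0 kcal/mol for the reaction energy in electronic energy between the separate, relaxed molecules of the two sides at ωB97M-V/def2-TZVP//B3LYP-D3(BJ)/def2-SVP in the gas phase was 10.2 kcal/mol too high.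

The same saddle point can be quoted in other kinds of energy. As a start, going from electronic energy to electronic energy with zero-point energy at B3LYP-D3(BJ)/def2-SVP in the gas phase lowers the barrier, counted from the reactant at its lowest located minimum, by 1.7 kcal/mol. One step on, going from electronic energy to enthalpy at B3LYP-D3(BJ)/def2-SVP in the gas phase lowers the barrier, counted from the reactant at its lowest located minimum, by 1.8 kcal/mol. For the plain harmonic treatment, going from electronic energy to free energy (harmonic, 1 atm) at B3LYP-D3(BJ)/def2-SVP in the gas phase lowers the barrier, counted from the reactant at its lowest located minimum, by 1.3 kcal/mol. The standard state of a free energy for dissolved species fixes every species at a concentration of one mole per litre in place of a gas at one atmosphere. With that state and the low modes damped, the calculation arrives at a barrier in free energy (low modes after Grimme, 1 M) above the reactant at its lowest located minimum at ωB97M-V/def2-TZVP//B3LYP-D3(BJ)/def2-SVP in the gas phase that comes to 27.2 kcal/mol.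

Last comes the method on fixed geometries: keeping the structures of the saddle point and of the minima on both sides as B3LYP-D3(BJ)/def2-SVP gave them, the barrier in electronic energy above the reactant at its lowest located minimum in the gas phase is 23.3 kcal/mol at B3LYP-D3(BJ)/def2-SVP, 21.5 kcal/mol at B3LYP-D3(BJ)/6-31G(d), 28.3 kcal/mol at ωB97X-D/def2-TZVP and 28.8 kcal/mol at ωB97M-V/def2-TZVP.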